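Here is the step, `C1CC1[N+:7](=[CH2:9])[O-:6].COC(=O)C[C:8]#[C:1]C>>COC(=O)C[C:8]1=[C:1](C)[CH2:9][N:7](C2CC2)[O:6]1`: how high is its barrier, and how far does that number differ from one level of theory to another?

Start with the bonds that have to be made. C9-C1 is one new bond and O6-C8 is the other. C9 is the methylene carbon on N7, O6 is the oxygen on N7, and N7 also bears the cyclopropyl group. C1 carries the methyl group, and C8 carries the side chain with the ester group. On the left C9-N7 is a double bond, and it drops to a single bond in the product. C1-C8 is a triple bond on the left and a double bond on the right. N7 has a formal positive charge and O6 a formal negative one on the left; on the right both are neutral. The new ring in the product holds five atoms: O6, N7, C9, C1 and C8. As drawn, from left to right, this step is a 1,3-dipolar cycloaddition of a nitrone to an alkyne.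

At the saddle point the reacting atoms form a ring of five atoms. That saddle point and the minima on both sides were optimised at B3LYP-D3(BJ)/def2-SVP; each other level named here is a single point on those geometries. Two questions are open. How high does the saddle point stand above the separated molecules at each level? And how far is each barrier from the one at the geometry's own level?

Here the level is B3LYP-D3(BJ)/def2-SVP in the gas phase, energies are told in electronic energy and a barrier is measured from the separated molecules, save where something else is named. The calculation starts from an 8.0 kcal/mol barrier in electronic energy above the separated molecules at B3LYP-D3(BJ)/def2-SVP in the gas phase. Taking the single points one after another, the first yields a 12.0 kcal/mol barrier in electronic energy above the separated molecules at PBE0-D3(BJ)/def2-TZVP//B3LYP-D3(BJ)/def2-SVP in the gas phase. Next comes a 10.8 kcal/mol barrier in electronic energy above the separated molecules at ωB97X-D/def2-SVP//B3LYP-D3(BJ)/def2-SVP in the gas phase. The same method with the other basis set yields a 16.1 kcal/mol barrier in electronic energy above the separated molecules at ωB97X-D/def2-TZVP//B3LYP-D3(BJ)/def2-SVP in the gas phase.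

What about the far end of the path? On the geometry's own level the step has a reaction energy that comes to -50.4 kcal/mol in electronic energy between the separate, relaxed molecules of the two sides at B3LYP-D3(BJ)/def2-SVP in the gas phase. The first single point yields a reaction energy that comes to -52.4 kcal/mol in electronic energy between the separate, relaxed molecules of the two sides at PBE0-D3(BJ)/def2-TZVP//B3LYP-D3(BJ)/def2-SVP in the gas phase. Next comes a reaction energy that comes to -55.9 kcal/mol in electronic energy between the separate, relaxed molecules of the two sides at ωB97X-D/def2-SVP//B3LYP-D3(BJ)/def2-SVP in the gas phase. The remaining level yields a reaction energy that comes to -49.7 kcal/mol in electronic energy between the separate, relaxed molecules of the two sides at ωB97X-D/def2-TZVP//B3LYP-D3(BJ)/def2-SVP in the gas phase.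

Now set each barrier against the one at the geometry's own level, in the same sequence. For the first single point, from B3LYP-D3(BJ)/def2-SVP to PBE0-D3(BJ)/def2-TZVP//B3LYP-D3(BJ)/def2-SVP the barrier, counted from the separated molecules, rises by 4.0 kcal/mol; both barriers are in electronic energy in the gas phase. For the second, from B3LYP-D3(BJ)/def2-SVP to ωB97X-D/def2-SVP//B3LYP-D3(BJ)/def2-SVP the barrier, counted from the separated molecules, rises by 2.8 kcal/mol; both barriers are in electronic energy in the gas phase. For the third, from B3LYP-D3(BJ)/def2-SVP to ωB97X-D/def2-TZVP//B3LYP-D3(BJ)/def2-SVP the barrier, counted from the separated molecules, rises by 8.1 kcal/mol; both barriers are in electronic energy in the gas phase.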